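On seeing the two structures, the forecaster thought that reactant and product were one and the same molecule, with the ester group on the central carbon at both ends. The step, with its reacting atoms labelled, is `COC(=O)[C:5]([CH2:7][CH2:3][CH:1]=[CH2:4])=[CH2:6]>>COC(=O)[C:5](=[CH2:7])[CH2:6][CH2:4][CH:1]=[CH2:3]`. As drawn, from left to right, this step is a Cope rearrangement.

The drawing can be read atom by atom. On the left, C5 carries the ester group and is joined to C7 by a single bond and to C6 by a double bond. C7 is bonded to C3, C3 to C1, and C1 carries the double bond to C4. Going to the right, C4-C6 forms and C3-C7 breaks, while C1-C3 rises to a double bond, C7-C5 rises to a double bond, C4-C1 drops to a single bond and C5-C6 drops to a single bond.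

The forecaster assumed a concerted shift through a ring of six carbons. It reasoned that the boat arrangement would suffer repulsion between the central carbons of the two allyl halves. The parent diene without the ester group would serve as its starting estimate for the barrier. The ester group on C5 should conjugate with the developing allylic system on that half, and it should stabilize the partial radical character building at the central carbon. That stabilization would bring the barrier down from the estimate for the parent. The forecaster reasoned that the same effect would tighten the transition state. Both partial bonds should then be shorter than in the bare system. The forecaster argued that a degenerate step must have its breaking and forming bonds equal in length. It also concluded that the transition state would lie exactly midway between reactant and product. The forecaster ended with one figure for the barrier and one shared length for the two partial bonds.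

The calculation can now be taken in turn, beginning with the form of the path. The path has a single stage. The reacting atoms form a ring of six atoms, and at the saddle point they lie roughly as in the boat form of cyclohexane, not as in its chair form.

Next comes the energy. Unless something else is named, an energy here is a free energy (harmonic, 1 M) at PBE0-D3(BJ)/def2-SVP on geometries from B3LYP-D3(BJ)/def2-SVP in the gas phase, and a barrier is counted from the minimum at the reactant end of the path. The two ends of the step are one compound, drawn with different labels. Between those ends the calculation places a 0.3 kcal/mol reaction energy in free energy (harmonic, 1 M) between the minima at the two ends of the path at PBE0-D3(BJ)/def2-SVP//B3LYP-D3(BJ)/def2-SVP in the gas phase. The climb to the saddle point comes out as a barrier in free energy (harmonic, 1 M) above the minimum at the reactant end of the path at PBE0-D3(BJ)/def2-SVP//B3LYP-D3(BJ)/def2-SVP in the gas phase that comes to 40.0 kcal/mol. The blind forecast of 39.0 kcal/mol for the barrier in free energy (harmonic, 1 M) above the minimum at the reactant end of the path at PBE0-D3(BJ)/def2-SVP//B3LYP-D3(BJ)/def2-SVP in the gas phase was 1.0 kcal/mol too low, which counts as a hit.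

The geometry of the ring comes next. The new bond in the product has C4-C6 measuring 1.55 Å at the product end of the path, and the saddle point has C4-C6 measuring 2.15 Å at the transition state. The forecast of 2.15 Å for C4-C6 was exactly right, which counts as a hit. The bond that breaks starts from C3-C7 measuring 1.55 Å at the reactant end of the path and stands at the saddle point with C3-C7 measuring 2.16 Å at the transition state. The forecast of 2.15 Å for C3-C7 was 0.01 Å too short, which counts as a hit. C4-C6 at the transition state, 2.15 Å, and C3-C7, 2.16 Å, are about the same.

Bond orders give a second view of the same structure. By bond order is meant the Wiberg bond order in the IAO basis, by charge the IAO charge, at B3LYP-D3(BJ)/def2-SVP. The two bonds exchanged in the step appear as C4-C6 with a bond order of 0.44 at the transition state and C3-C7 with a bond order of 0.43. Among the other bonds of the ring, the saddle point has C1-C3 with a bond order of 1.47 and C7-C5 with a bond order of 1.41. Beside them stand C4-C1 with a bond order of 1.45 and C5-C6 with a bond order of 1.40.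

How far has each bond travelled? C4-C6 has covered 45% of the way to its product bond order, and C3-C7 has covered 56% of the way to its product bond order. On average the two forming and breaking bonds stand at 50% of their change in bond order, and the calculation gives a synchronicity of 0.89 at the transition state. The blind forecast that the transition state would be central holds: the transition state is central.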